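Look at the groups on and next to the reacting atoms in this drawing: `CC(C)c1cc[c:6]([N:8]=[N+:7]=[N-:5])[n:9]c1>>CC(C)c1cc[c:6]2[n:8][n:7][n:5][n:9]2c1`. As drawn, from left to right, this step is an azide-tetrazole ring closure. What do you have on the left? You have a pyridine ring with an azide group on C6, the ring carbon bonded directly to the ring nitrogen N9, and an isopropyl group on the ring carbon para to C6. The azide is a chain of three nitrogens: N8 is bonded to C6, N7 in the middle carries the formal positive charge, and N5 at the end carries the formal negative charge. N9 carries no substituent and no formal charge. What do you have on the right? You have a fused bicycle with no formal charges, in which a five-membered tetrazole ring of C6, N8, N7, N5 and N9 shares C6 and N9 with the six-membered ring. Which bond is new? N9-N5 forms, between the ring nitrogen and the end of the azide, and N9 now has three bonded neighbours. Which bond is gone? None breaks as drawn. C6-N8, single on the left, gains double-bond character in the new ring. The energies are electronic, in the gas phase; each reaction energy is taken between the reactant and the product, each at its lowest located minimum; the geometries come from B3LYP-D3(BJ)/def2-SVP and stay the same at both levels. This step's reaction energy reads 0.7 kcal/mol at B3LYP-D3(BJ)/def2-SVP and -5.3 kcal/mol at ωB97M-V/def2-TZVP; the shift is -6.0 kcal/mol; so the reaction energy changes sign with the level. For this class (401 counted steps), the shift has its median at -5.7 kcal/mol; -6.2 kcal/mol to -5.1 kcal/mol holds eight of ten; this step is among those counted and lies inside that span. On a further step of the class, its reaction energy at B3LYP-D3(BJ)/def2-SVP less 5.7 kcal/mol stands for the one at ωB97M-V/def2-TZVP; 0.6 kcal/mol is the margin (how far that span reaches from its median); what the margin covers is the shift's spread among the counted steps, not the error of either level. On this step: 0.7 kcal/mol less 5.7 kcal/mol gives -5.0 kcal/mol; at ωB97M-V/def2-TZVP the calculation gives -5.3 kcal/mol, 0.3 kcal/mol away, inside the margin.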